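`C1COC(/[N:3]=[CH:8]/[CH:9]=[N+:5]=[N-:7])O1`

We begin with what sits where on the drawing. The imine nitrogen N3 carries a saturated ring carbon that bears two oxygens. C8 is the imine carbon, with one hydrogen, and it is bonded to C9. C9 carries one hydrogen and the diazo unit, with N5 in the middle and N7 at the outer end. N3 and N7 stand at the two ends of this chain. Here is the step we want to think through: `C1COC(/[N:3]=[CH:8]/[CH:9]=[N+:5]=[N-:7])O1>>C1COC([n:3]2[n:7][n:5][cH:9][cH:8]2)O1`. As drawn, from left to right, this step is a ring closure of an alpha-diazoimine to a 1,2,3-triazole. Comparing the two sides, we see that N3-N7 is the new bond, and the open chain closes into a ring.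

From these structures one would expect the lone pair on N3 to attack the outer diazo nitrogen N7. The forecaster reasoned that rotation about C8-C9 and bending of the diazo unit would be the main costs on the way to the saddle point. It reasoned that the new bond would join atoms that already stood at the ends of a short conjugated chain. The forecaster reasoned that C9 carried no withdrawing group, so the open form should lie high in energy. The forecaster concluded that a diazo group ending up inside an aromatic ring should make the closure run downhill.

Before any energy goes on the board, we fix our terms: unless something else is named, an energy here is an electronic energy at ωB97M-V/def2-TZVP on geometries from B3LYP-D3(BJ)/def2-SVP in the gas phase, and a barrier is counted from the minimum at the reactant end of the path. How high is the saddle point? The calculation gives a barrier in electronic energy above the minimum at the reactant end of the path at ωB97M-V/def2-TZVP//B3LYP-D3(BJ)/def2-SVP in the gas phase that comes to 10.0 kcal/mol. On the height of the climb, the blind forecast of 13.0 kcal/mol for the barrier in electronic energy above the minimum at the reactant end of the path at ωB97M-V/def2-TZVP//B3LYP-D3(BJ)/def2-SVP in the gas phase was 3.0 kcal/mol too high.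

Now we keep the geometries and change the method. With the saddle point and the minima on both sides kept as optimised at B3LYP-D3(BJ)/def2-SVP, the barrier in electronic energy above the minimum at the reactant end of the path in the gas phase comes to 8.0 kcal/mol at B3LYP-D3(BJ)/def2-SVP, 8.9 kcal/mol at B3LYP/6-31G(d), 10.8 kcal/mol at M06-2X/6-31G(d), 12.5 kcal/mol at M06-2X/def2-TZVP and 10.0 kcal/mol at ωB97M-V/def2-TZVP. We take the shifts in turn. Set against B3LYP-D3(BJ)/def2-SVP, B3LYP/6-31G(d)//B3LYP-D3(BJ)/def2-SVP moves the barrier, counted from the minimum at the reactant end of the path, by 0.9 kcal/mol, which counts as about the same, both in electronic energy in the gas phase. Next on the board, set against B3LYP-D3(BJ)/def2-SVP, M06-2X/6-31G(d)//B3LYP-D3(BJ)/def2-SVP raises the barrier, counted from the minimum at the reactant end of the path, by 2.8 kcal/mol, both in electronic energy in the gas phase. Our third line says that set against B3LYP-D3(BJ)/def2-SVP, M06-2X/def2-TZVP//B3LYP-D3(BJ)/def2-SVP raises the barrier, counted from the minimum at the reactant end of the path, by 4.5 kcal/mol, both in electronic energy in the gas phase.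

Where does the step lead? The geometry's own method has a reaction energy of -19.2 kcal/mol in electronic energy between the minima at the two ends of the path at B3LYP-D3(BJ)/def2-SVP in the gas phase. The closure also shows a reaction energy of -22.9 kcal/mol in electronic energy between the minima at the two ends of the path at ωB97M-V/def2-TZVP//B3LYP-D3(BJ)/def2-SVP in the gas phase. The blind forecast of -34.0 kcal/mol for the reaction energy in electronic energy between the minima at the two ends of the path at ωB97M-V/def2-TZVP//B3LYP-D3(BJ)/def2-SVP in the gas phase was 11.1 kcal/mol too low.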